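`CC(=O)[C@@H:2]1[CH:1]=[CH:3][CH2:7][S@:9](=O)[O:8]1`

Start with what you can read off the drawing. The ring has six members: C2, C1, C3, C7, S9 and O8. C2 carries an acetyl group and is bonded to O8. C7 is a methylene carbon bonded to S9, and S9 carries a second oxygen through a double bond. C1 and C3 share the ring's double bond. Here is the step as drawn: `CC(=O)[C@@H:2]1[CH:1]=[CH:3][CH2:7][S@:9](=O)[O:8]1>>CC(=O)/[CH:2]=[CH:1]/[CH:3]=[CH2:7].O=[S:9]=[O:8]`.

What has to change? C7-S9 breaks and C2-O8 breaks. C3-C1 drops to a single bond, while C1-C2 and C7-C3 each rise to a double bond. O8-S9 rises to a double bond as well.

The step drawn here, read from left to right, is a retro-hetero-Diels-Alder loss of sulfur dioxide from a sultine to a diene.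

How high should the barrier be? The forecaster reasoned that two bonds to heteroatoms would be relatively weak compared with carbon-carbon bonds. It reasoned that the departing fragment would be a very stable small molecule. The forecaster expected the extrusion to be easier than in a hydrocarbon. The forecaster also expected the acetyl group on C2 to weaken the C2-O8 bond and to lower the barrier. And the energy of the whole reaction? The forecaster reasoned that the ring would have two sigma bonds in place of one pi bond of the departing partner, so it expected the reaction to be uphill in electronic energy.

Now turn to the calculation. Barriers are counted from the reactant at its lowest located minimum; unless something else is named they are given in electronic energy, in the gas phase, at ωB97M-V/def2-TZVP//B3LYP-D3(BJ)/def2-SVP. For this saddle point the calculation gives a 25.0 kcal/mol barrier in electronic energy above the reactant at its lowest located minimum at ωB97M-V/def2-TZVP//B3LYP-D3(BJ)/def2-SVP in the gas phase. The blind forecast of 24.0 kcal/mol for the barrier in electronic energy above the reactant at its lowest located minimum at ωB97M-V/def2-TZVP//B3LYP-D3(BJ)/def2-SVP in the gas phase came out 1.0 kcal/mol too low, which counts as a hit.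

From where else can you count? The minimum at the reactant end of the path is a starting point of its own, and from it the climb is a 25.1 kcal/mol barrier in electronic energy above the minimum at the reactant end of the path at ωB97M-V/def2-TZVP//B3LYP-D3(BJ)/def2-SVP in the gas phase.

Now keep the geometries and change the level. The barrier in electronic energy above the reactant at its lowest located minimum in the gas phase, always with the saddle point and the minima on both sides as optimised at B3LYP-D3(BJ)/def2-SVP, comes to 21.3 kcal/mol at B3LYP-D3(BJ)/def2-SVP, 28.9 kcal/mol at ωB97X-D/def2-SVP, 23.3 kcal/mol at ωB97X-D/def2-TZVP and 25.0 kcal/mol at ωB97M-V/def2-TZVP. How far does the barrier shift from the geometry's own level? In electronic energy in the gas phase, the change from B3LYP-D3(BJ)/def2-SVP to ωB97X-D/def2-SVP//B3LYP-D3(BJ)/def2-SVP raises the barrier, counted from the reactant at its lowest located minimum, by 7.6 kcal/mol. On the same comparison, in electronic energy in the gas phase, the change from B3LYP-D3(BJ)/def2-SVP to ωB97X-D/def2-TZVP//B3LYP-D3(BJ)/def2-SVP raises the barrier, counted from the reactant at its lowest located minimum, by 2.0 kcal/mol.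

What does a surrounding continuum do? Going from the gas phase to a conductor-like polarizable continuum model of acetonitrile at B3LYP-D3(BJ)/def2-SVP, in electronic energy, lowers the barrier, counted from the reactant at its lowest located minimum, by 1.1 kcal/mol. The second model gives its own entry: going from the gas phase to the SMD (solvation model based on density) continuum model of acetonitrile at B3LYP-D3(BJ)/def2-SVP, in electronic energy, lowers the barrier, counted from the reactant at its lowest located minimum, by 1.1 kcal/mol. For the second solvent, going from the gas phase to a conductor-like polarizable continuum model of toluene at B3LYP-D3(BJ)/def2-SVP, in electronic energy, moves the barrier, counted from the reactant at its lowest located minimum, by 0.5 kcal/mol, which counts as about the same. The other model reads alongside it: going from the gas phase to the SMD (solvation model based on density) continuum model of toluene at B3LYP-D3(BJ)/def2-SVP, in electronic energy, moves the barrier, counted from the reactant at its lowest located minimum, by 0.5 kcal/mol, which counts as about the same.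

Where does the step lead? The path ends at a 5.0 kcal/mol reaction energy in electronic energy between the minima at the two ends of the path at ωB97M-V/def2-TZVP//B3LYP-D3(BJ)/def2-SVP in the gas phase. The same ends give a 7.7 kcal/mol reaction energy in electronic energy between the minima at the two ends of the path at B3LYP-D3(BJ)/def2-SVP in the gas phase. The separated molecules give a 6.5 kcal/mol reaction energy in electronic energy between the separate, relaxed molecules of the two sides at ωB97M-V/def2-TZVP//B3LYP-D3(BJ)/def2-SVP in the gas phase. The blind forecast of 7.0 kcal/mol for the reaction energy in electronic energy between the separate, relaxed molecules of the two sides at ωB97M-V/def2-TZVP//B3LYP-D3(BJ)/def2-SVP in the gas phase came out 0.5 kcal/mol too high, which counts as a hit.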